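The isobutyl member is `CC(C)C[CH2:9][CH2:2][N+:5](C)(C)[O-:6]>>CC(C)C[CH:9]=[CH2:2].C[N:5](C)[OH:6]`, and the formyl member is `C[N+:5](C)([O-:6])[CH2:2][CH2:9]C=O>>C[N:5](C)[OH:6].O=C[CH:9]=[CH2:2]`. Read from left to right, both reactions drawn here are of one class: each is a Cope elimination.

What stays the same in both reactions is the reacting core. Each reactant is an amine oxide: N5 carries two methyl groups, the methylene carbon C2 and O6, with a formal positive charge on N5 and a formal negative charge on O6. C2 is bonded to C9, and C9 bears the hydrogen H9. Across each reaction the H9-O6 bond forms, the H9-C9 bond and the C2-N5 bond break, and C9-C2 rises to a double bond. The one group that is changed stands directly on a reacting atom: C9, the carbon whose bond to H9 breaks. In the isobutyl member it is an isobutyl group, joined to C9 through its methylene carbon; in the formyl member it is a formyl group, joined to C9 through its carbonyl carbon. The carbon-oxygen double bond of that formyl group is drawn alike on both sides. Both members give dimethylhydroxylamine, `C[N:5](C)[OH:6]`, with the former H9 now on O6. The isobutyl member also gives the terminal alkene `[CH2:2]=[CH:9]CC(C)C`, and the formyl member gives propenal, `[CH2:2]=[CH:9]C=O`; each alkene carries its group on C9.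

The level and the medium stay the same throughout: B3LYP-D3(BJ)/def2-SVP, in the gas phase; both kinds of energy rest on the geometries computed at B3LYP-D3(BJ)/def2-SVP, and the harmonic frequencies are computed there too; at 1.0 kcal/mol or less a gap counts as too close to call; a barrier means, for both members, the height above the reactant at its lowest located minimum; for the free energies every molecule counts as an ideal gas at 1 atm and 298.15 K. The barriers in electronic energy are 18.9 kcal/mol for the isobutyl member and 6.1 kcal/mol for the formyl member, a gap of 12.8 kcal/mol with the formyl member as the lower. In free energy one finds a barrier of 14.9 kcal/mol for the isobutyl member and of 4.1 kcal/mol for the formyl member; between the two lies a gap of 10.8 kcal/mol, the formyl member being the lower. The change from electronic energy to free energy moves the isobutyl member's barrier by -4.0 kcal/mol and the formyl member's by -2.0 kcal/mol; the gap, the formyl member's barrier less the isobutyl member's, goes from -12.8 kcal/mol to -10.8 kcal/mol: a move of 2.0 kcal/mol. Across 65 counted pairs of 82 reactions in this class, a barrier's move has a median size of 4.5 kcal/mol, a gap's move one of 0.9 kcal/mol, and eight of ten gaps move by no more than 1.5 kcal/mol; of the 57 pairs whose gap is called in electronic energy, the order in free energy is the same in 46, the reverse in none and too close to call in 11; this pair is among those counted. Should a further pair of this class come up, the gap in electronic energy carries over to free energy as it is, within 1.5 kcal/mol in eight cases of ten; the barriers themselves move at least twice as far: 4.5 kcal/mol in the median against 0.9 kcal/mol; how true the harmonic treatment is lies outside these numbers. This pair's own move of the gap, 2.0 kcal/mol, lies beyond the 1.5 kcal/mol that covers eight cases of ten; the pair's order holds: the formyl member has the lower barrier in electronic energy and in free energy.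

How often such an estimate holds was counted on some computed cases of the class; for further cases it may hold less often.

Outside that comparison, on the same geometries, the more reliable ωB97M-V/def2-TZVP gives electronic barriers of 28.8 kcal/mol for the isobutyl member and 10.8 kcal/mol for the formyl member.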